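In `CC(C)/[CH:4]=[S+:5]/[O-:9].NC(=O)[CH:1]=[CH2:8]>>CC(C)[C@H:4]1[S:5][O:9][CH2:8][C@@H:1]1C(N)=O`, two bonds have to be made, C4-C1 and O9-C8, and none has to be broken outright. As drawn, from left to right, this step is a 1,3-dipolar cycloaddition of a sulfine (a thiocarbonyl oxide) to an alkene. The sulfine is the left-hand molecule. Its carbon, C4, carries one hydrogen and an isopropyl group and is joined by a double bond to S5. S5 bears a formal positive charge and holds O9, a terminal oxygen with a formal negative charge, through a single bond. The alkene is the right-hand molecule, with two reacting carbons. C1 carries one hydrogen and a primary amide group, attached through the carbonyl carbon of the amide; C8 is the methylene end and carries two hydrogens. The amide nitrogen, the carbonyl oxygen and the carbons of the isopropyl group take part in none of the changing bonds. The labels fix the pairing: C4, the carbon of the sulfine, joins C1, the carbon that bears the amide, and the terminal oxygen O9 joins the methylene end C8. C4-S5 drops to a single bond, and C1-C8 drops to a single bond. S5-O9 is drawn as a single bond on both sides of the arrow. At the transition state the reacting atoms form a ring of five atoms; that transition state is exo, with the amide carbonyl group s-trans to the C1-C8 double bond. The product holds a five-membered ring with sulfur and oxygen adjacent and no formal charges; C4 now bears the isopropyl group and C1 the amide, each a stereocentre as drawn. Counted from the separated molecules: electronic energies, gas phase, geometries from B3LYP-D3(BJ)/def2-SVP throughout. This step's barrier reads 5.2 kcal/mol at B3LYP-D3(BJ)/def2-SVP and 14.6 kcal/mol at B3LYP-D3(BJ)/def2-TZVP, a move by +9.4 kcal/mol. The 423 steps of its class computed alike show +9.3 kcal/mol in the median for that change, eight of ten between +7.8 kcal/mol and +11.0 kcal/mol: this step lies inside that span. In eight of ten or more of these steps the class's median, added to the barrier at B3LYP-D3(BJ)/def2-SVP, gave the barrier at B3LYP-D3(BJ)/def2-TZVP to within 1.7 kcal/mol: on a next step of the class computed alike allow for that much. On this step itself 5.2 kcal/mol with the median added gives 14.5 kcal/mol, 0.1 kcal/mol from the 14.6 kcal/mol at B3LYP-D3(BJ)/def2-TZVP: within that allowance.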